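`COCC(COC)[S@H+:4][Si-:1](C)C`

The sulfur S4 of the reactant bears a secondary carbon with two methoxymethyl groups, and the silicon Si1 bears two methyl groups; the reaction as drawn is `COCC(COC)[S@H+:4][Si-:1](C)C>>COCC(COC)[S:4][SiH:1](C)C`. The step drawn here, read from left to right, is a shift of a hydrogen from sulfur to silicon in the Lewis adduct of a silylene with a single thiol molecule, the second half of the insertion into the S-H bond, computed in the gas phase. The reactant, `COCC(COC)[SH+:4][Si-:1](C)C`, is one molecule with two formal charges, a positive one on S4 and a negative one on Si1. In this drawing S4 has three bonds, to the secondary carbon, to Si1 and to H4, and Si1 has three bonds as well. The product, `COCC(COC)[S:4][SiH:1](C)C`, is a neutral molecule, with a formal charge on none of its atoms. The new bond on the product side is Si1-H4, and the bond that is gone is S4-H4. S4 and Si1 are directly bonded on both sides as drawn, so the old and the new partner of H4 are adjacent atoms. In the product, S4 has two bonds and Si1 has four. The labelled reactant carries a defined configuration at S4, where three different groups stand. With two groups on S4 in the product, that stereocentre is gone, and Si1, with its two identical methyl groups, is a stereocentre on neither side.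

A single level serves throughout, B3LYP-D3(BJ)/def2-SVP in the gas phase, for geometries and harmonic frequencies too; throughout this class one molecule becomes another; each reaction energy is the difference between the reactant and the product, each at its lowest located minimum: what the product side has, less what the reactant side has; for the free energies every species is an ideal gas at 1 atm and 298.15 K; the entropy term is minus the temperature times the change of entropy, product side less reactant side, a plus sign for entropy lost. The electronic reaction energy of this step, -51.7 kcal/mol, becomes -50.0 kcal/mol in free energy: the correction amounts to +1.7 kcal/mol. The entropy term, taken alone, is +1.3 kcal/mol: the number of molecules does not change, so translation stays and most of rotation too; the remaining +0.4 kcal/mol of the correction comes from zero-point energy and thermal enthalpy. Leaving the class aside and counting all 17,607 computed steps in which one molecule becomes another, none larger than 26 non-hydrogen atoms, the corrections have +0.1 kcal/mol as their median, and four in five of them lie from -1.6 kcal/mol to +3.1 kcal/mol; so the rule by the count of molecules reads, for a step of no known class: its electronic reaction energy unchanged, with 3.0 kcal/mol as the margin. Narrowed to this class (141 counted steps) the median correction is +1.3 kcal/mol and four in five fall between +0.5 kcal/mol and +2.2 kcal/mol; the step told here stands inside that range. For a further step of the class: add 1.3 kcal/mol to its electronic reaction energy to obtain the one in free energy; margin 0.9 kcal/mol, the greatest distance from the median inside that range; at least four in five of the counted steps lie within it; it is the correction's spread that the margin measures: how accurate the reaction energy is at this level is another matter; a class whose margin is over half of its median (0.9 kcal/mol on 1.3 kcal/mol) settles the correction's sign in four cases of five and leaves its size between +0.5 kcal/mol and +2.2 kcal/mol: the sign carries over, the amount does not. This step by the count of molecules: -51.7 kcal/mol unchanged, against -50.0 kcal/mol from the calculation, a gap of 1.7 kcal/mol, inside the count's margin of 3.0 kcal/mol. By the class's rule the estimate is -51.7 kcal/mol plus 1.3 kcal/mol, or -50.4 kcal/mol: a gap of 0.4 kcal/mol to the computed -50.0 kcal/mol, inside that rule's margin of 0.9 kcal/mol; the nearer estimate is the class's.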